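`[CH:2]#[N+:4][NH-:9].C/[CH:5]=[N:6]/c1ccc(C(F)(F)F)cc1`

We start with the ring of five atoms in which the bonds change: C2, N4, N9, C5 and N6. Let us put the whole reaction on the board, `[CH:2]#[N+:4][NH-:9].C/[CH:5]=[N:6]/c1ccc(C(F)(F)F)cc1>>C[C@@H:5]1[NH:9][N:4]=[CH:2][N:6]1c1ccc(C(F)(F)F)cc1`, and read it slowly from the left. As drawn, from left to right, this step is a 1,3-dipolar cycloaddition of a nitrile imine to an imine.

The first molecule is a chain of three heavy atoms. C2 carries one hydrogen and is drawn with a triple bond to N4; N4 bears the positive formal charge; N9 is bonded to N4, carries one hydrogen and bears the negative formal charge. In the second molecule C5 carries a methyl group and one hydrogen and is drawn with a double bond to N6, and N6 carries a benzene ring that bears a trifluoromethyl group opposite N6.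

Comparing the two sides of the drawing, two bonds form: C2-N6 and N9-C5. C2 and N9 are the two ends of the chain, so each end of the first molecule finds a new partner in the second. N6-C5 drops to a single bond. C2-N4 is drawn triple on the left and double on the right. C2, N4, N9, C5 and N6 close into a ring in the drawn product, with the methyl group on C5 and the benzene ring on N6, and the drawn product carries no formal charges.

Now we walk along the path and keep our eyes on the two new bonds. What follows is electronic energy at B3LYP-D3(BJ)/def2-SVP in the gas phase wherever nothing else is named, with each barrier counted from the complex of the two partners. For the bonds, the bond orders are of Wiberg's kind, in the IAO basis and the charges are IAO charges.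

Where on the path does the transition state lie? The transition state comes at 25% of the stretch of the path in which the bonds change. Our eyes go to C2-N6 and N9-C5 at this point. 25% into the stretch of the path in which the bonds change, the electronic energy at B3LYP-D3(BJ)/def2-SVP in the gas phase stands at 10.2 kcal/mol above the complex of the two partners; C2-N6 is 2.01 Å long (bond order 0.36), N9-C5 is 2.50 Å long (0.14).

How high is the climb? The climb comes out as a barrier in electronic energy above the complex of the two partners at B3LYP-D3(BJ)/def2-SVP in the gas phase that comes to 10.2 kcal/mol. Beside it stands a barrier in electronic energy above the complex of the two partners at ωB97M-V/def2-TZVP//B3LYP-D3(BJ)/def2-SVP in the gas phase that comes to 11.4 kcal/mol.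

How far have the two forming bonds come by then? The two forming bonds have made 24% of their change in bond order at the transition state, on average: by that measure (under 40% early, over 60% late) it is early; where it lies on the way, in per cent of the stretch, is another measure. Which of them, C2-N6 or N9-C5, has come further? C2-N6 is further along than N9-C5 at the transition state.

And over the stretch as a whole, do the two bonds change together or one after the other? Along the path N9-C5 lags behind C2-N6. C2-N6 reaches half of its change at 34% of the stretch of the path in which the bonds change, and N9-C5 reaches half of its change at 65% of that stretch. The path runs in one stage.

Once more our eyes go to C2-N6 and N9-C5. 98% into the stretch of the path in which the bonds change, the electronic energy at B3LYP-D3(BJ)/def2-SVP in the gas phase stands at 37.6 kcal/mol below the complex of the two partners; C2-N6 is 1.45 Å long (bond order 1.00), N9-C5 is 1.48 Å long (0.96). At 98% of that stretch the path is not yet at its end: the energy there lies 14.1 kcal/mol above the minimum at the product end of the path. The calculation gives a reaction energy in electronic energy between the minima at the two ends of the path at B3LYP-D3(BJ)/def2-SVP in the gas phase that comes to -51.7 kcal/mol.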